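Which groups sit at the reacting atoms of `Fc1cccc([C@@H:5]2[CH:11]=[CH:7][CH2:1][CH:2]=[CH:6]2)c1>>Fc1cccc(-[c:5]2[cH:11][cH:7][cH:1][cH:2][cH:6]2)c1.[H][H]`? C5 carries H5 and a fluorophenyl group, with the fluorine meta to the bond between the two rings. C1 carries H1 and one unnamed hydrogen. The ring neighbours of C5 are C11 and C6, those of C1 are C7 and C2, and each of these four is a carbon of a double bond with one hydrogen.

The step drawn here, read from left to right, is a loss of dihydrogen from a cyclohexa-1,4-diene to an arene.

What are the molecules on each side? The reactant holds a six-membered carbon ring with two drawn double bonds, C11-C7 and C2-C6, and C5 and C1 stand opposite each other in that ring. The products are a fluorobiphenyl, in which C5 links the two benzene rings, and dihydrogen.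

Which bonds change? The C5-H5 and C1-H1 bonds break, and the H5-H1 bond forms. C5-C11, C5-C6, C7-C1 and C1-C2, drawn single, gain double-bond character. C11-C7 and C2-C6, drawn double, become bonds of the benzene ring.

The geometries are those optimised in the gas phase, and a solvent model enters by single-point energies on them; the barriers told here are electronic energies, all at B3LYP-D3(BJ)/def2-SVP; each barrier stands above the reactant at its lowest located minimum.

For this step the calculation gives a barrier of 44.9 kcal/mol in a conductor-like polarizable continuum model of acetonitrile and of 45.1 kcal/mol in the SMD (solvation model based on density) continuum model of acetonitrile, and the shift is +0.2 kcal/mol.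

Across the 117 steps counted in this class, a median shift of +0.3 kcal/mol is found, and a span of +0.2 kcal/mol to +0.3 kcal/mol for eight of ten; this step is one of the counted; it lies at the lower edge of that span.

For a further step that belongs to this class, to get the barrier in the SMD model of acetonitrile, add 0.3 kcal/mol to the one in the conductor-like model of acetonitrile; the margin that goes with the estimate is 0.1 kcal/mol, the farthest that the span runs from its median; the margin is on the shift alone, not on how true either model is.

On the present step 44.9 kcal/mol plus 0.3 kcal/mol comes out at 45.2 kcal/mol, beside 45.1 kcal/mol computed in the SMD model of acetonitrile, so that 0.1 kcal/mol lies between the two, inside the margin; had nothing been added, 0.2 kcal/mol would lie between the two.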